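Which bonds have to be made and broken when `COC(=O)[C@@]1(SC)C[C@@H:3]2[CH:1]=[CH:6][C@H:8]1[C:7](=O)[O:2]2>>O=[C:7]=[O:2].COC(=O)[C@@]1(SC)C[CH:3]=[CH:1][CH:6]=[CH:8]1` is read from left to right?

The step drawn here, read from left to right, is a retro-Diels-Alder loss of carbon dioxide from the bicyclic adduct of a 2-pyrone and an alkene.

Two bonds have to break, C8-C7 and C3-O2, and both tie a bridge to a ring. To see this, start with the six-membered carbocycle of the reactant. Going round it, you meet C3, C1, C6, C8, then a carbon that bears a methyl ester and a methylthio group, then a methylene carbon bonded to C3. The bridge spans this ring: C7 is bonded to C8, O2 is bonded to C3, and C7 and O2 are bonded to each other, which makes the bridge part of a lactone. C7 also carries a carbonyl oxygen. Each of C3, C1, C6 and C8 carries one hydrogen, and C1 and C6 share the carbon-carbon double bond of the reactant.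

Now break the two bonds. C7, O2 and the carbonyl oxygen leave as carbon dioxide, and O2-C7 rises to a double bond. In the ring, C1-C3 rises to a double bond, C8-C6 rises to a double bond, and C6-C1 drops to a single bond. The second product is a cyclohexadiene. One end of its diene, C3, has the methylene carbon as a neighbour, and the other end, C8, has the carbon with the ester and methylthio groups. No bond forms between atoms that were apart in the reactant: what is made here is double-bond character.

The level is B3LYP-D3(BJ)/def2-SVP throughout, and the kind of energy is electronic; the zero of every barrier is the reactant at its lowest located minimum; the structures are the gas-phase ones throughout, and a solvent model is laid on them in single-point calculations. For this step the calculation gives a barrier of 30.4 kcal/mol in a conductor-like polarizable continuum model of acetonitrile and of 30.6 kcal/mol in the SMD (solvation model based on density) continuum model of acetonitrile: the change of model shifts the barrier by +0.2 kcal/mol. Taking the 400 counted steps of the class together, the median of the shifts is +0.3 kcal/mol, and +0.1 kcal/mol to +0.4 kcal/mol is the span of eight in ten; this step, itself counted, lies within that span. For a further step that belongs to this class, add 0.3 kcal/mol to the value in the conductor-like model of acetonitrile, and the result estimates that step's barrier in the SMD model of acetonitrile; the margin on that is 0.2 kcal/mol, the farthest that the span runs from its median; the margin tells how well the one model's barrier can stand in for the other's, nothing on either model's accuracy; at 0.2 kcal/mol the margin is over half of the median's 0.3 kcal/mol: the rule says which way the barrier shifts rather than how far. With this step's own numbers the rule reads 30.4 kcal/mol plus 0.3 kcal/mol, or 30.7 kcal/mol, while the SMD model of acetonitrile gives 30.6 kcal/mol; the gap, 0.1 kcal/mol, lies inside the margin; the barrier in the conductor-like model of acetonitrile, left as it is, lies 0.2 kcal/mol from the value computed in the SMD model of acetonitrile.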